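I look at `O[CH:5]1CC[N+:8]1([O-:6])[OH:4]` and retell what the forecaster thought on seeing it. The forecaster pictured a ring opening in which all the bond events would happen in one go. I check the drawing for myself. A four-membered ring holds one nitrogen and three carbons. N8 carries a formal positive charge, the oxide O6 and the hydroxyl oxygen O4. C5 sits next to N8 in the ring and bears a hydroxyl group of its own. The product is `O[CH:5](CC[N:8]=[O:6])[OH:4]`. The ring is gone. C5 now carries two hydroxyl groups, and N8 is drawn with a double bond to O6.

I list what must happen. C5-N8 breaks. O4-N8 breaks. C5-O4 forms. That much is read off the drawings.

Now the reasoning toward the guesses. The forecaster reasoned that the hydroxyl group on C5 would support positive character there as the ring bond stretches. It reasoned that the oxide on N8 would push electron density onto nitrogen and help expel O4. The forecaster pictured O4 bridging C5 and N8 on its way across. Such a bridging geometry was thought to be costly. The forecaster argued that the opening of the small ring, the charged starting point and the energy released toward the product would keep the cost in check. From this it guessed its barrier.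

On geometry, the forecaster reasoned that the ring bond should be stretched enough to let O4 swing over to C5. The bond from nitrogen to O4 was expected to be only partly broken. The forecaster judged that the breaking would be advanced while the new bond to carbon would still be unformed. It concluded that the saddle point should lie midway along the path.

I turn to the calculation, geometry first. I start with the ring bond. The optimised structures have C5-N8 measuring 1.59 Å at the reactant end of the path and C5-N8 measuring 2.16 Å at the transition state. On that length, the forecast of 2.15 Å for C5-N8 came out 0.01 Å too short, which counts as a hit.

Next the bond from nitrogen to the migrating oxygen. I find O4-N8 measuring 1.45 Å at the reactant end of the path and O4-N8 measuring 1.93 Å at the transition state. The forecast of 1.78 Å for O4-N8 came out 0.15 Å too short, which counts as a hit.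

The third bond is the new one. The saddle point shows C5-O4 measuring 2.24 Å, against C5-O4 measuring 1.41 Å at the product end of the path.

How far has each bond come? I need a convention here: by bond order is meant the Wiberg bond order in the IAO basis, by charge the IAO charge, at B3LYP-D3(BJ)/def2-SVP. For the ring bond, C5-N8 has covered 65% of the way to its product bond order at the transition state. For the nitrogen-oxygen bond, O4-N8 has covered 49% of the way to its product bond order. For the new bond, C5-O4 has covered 20% of the way to its product bond order. Across the set, the three forming and breaking bonds have made 44% of their change in bond order on average. Where the saddle point lies along the path: the blind forecast that the transition state would be central holds: the saddle point is central.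

One bond outside the triangle of C5, O4 and N8 remains. The computed structure has a bond order of 1.61 for N8-O6 at the transition state.

Now the energies. The convention comes once: what follows is electronic energy at ωB97M-V/def2-TZVP on geometries from B3LYP-D3(BJ)/def2-SVP in the gas phase wherever nothing else is named, with each barrier counted from the minimum at the reactant end of the path. From one end to the other the calculation gives a reaction energy of -32.6 kcal/mol in electronic energy between the minima at the two ends of the path at ωB97M-V/def2-TZVP//B3LYP-D3(BJ)/def2-SVP in the gas phase. How high is the climb? It comes out as a 52.6 kcal/mol barrier in electronic energy above the minimum at the reactant end of the path at ωB97M-V/def2-TZVP//B3LYP-D3(BJ)/def2-SVP in the gas phase. As to the height, the blind forecast of 29.0 kcal/mol for the barrier in electronic energy above the minimum at the reactant end of the path at ωB97M-V/def2-TZVP//B3LYP-D3(BJ)/def2-SVP in the gas phase came out 23.6 kcal/mol too low.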